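Bonds to make and break in `c1cc[c:8]([O:3][C:4](c2ccco2)=[S:9])cc1>>c1cc[c:8]([S:9][C:4](c2ccco2)=[O:3])cc1`: C8-S9 forms and C8-O3 breaks. C8 is the phenyl ring carbon, joined to O3 on the left of the arrow and to S9 on the right. C4 carries the furan ring and is bonded to both O3 and S9 on each side of the arrow. As drawn, O3-C4 rises to a double bond and C4-S9 drops to a single bond. As drawn, from left to right, this step is a 1,3 shift of an aryl group from oxygen to sulfur in O-aryl thiono compounds.

Note on the geometries, for when I come back to this: the saddle point and the minima on both sides were optimised at B3LYP-D3(BJ)/def2-SVP, and every other level below is a single point on those geometries.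

What is open for this step? How high does the saddle point stand above the reactant? How much energy separates the reactant from the product? And how far do those two numbers differ from one level to the next?

Convention for these notes: unless the sentence names something else, read every energy as electronic energy at B3LYP-D3(BJ)/def2-SVP in the gas phase and every barrier as measured from the reactant at its lowest located minimum.

Start at the level of the geometries. Taking C8 across from O3 to S9 means crossing a barrier of 41.9 kcal/mol in electronic energy above the reactant at its lowest located minimum at B3LYP-D3(BJ)/def2-SVP in the gas phase. The step ends with a reaction energy that comes to -9.5 kcal/mol in electronic energy between the reactant and the product, each at its lowest located minimum at B3LYP-D3(BJ)/def2-SVP in the gas phase.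

Now the single points, one functional after another, beginning with M06-2X/def2-TZVP. The saddle point here comes with a barrier of 46.5 kcal/mol in electronic energy above the reactant at its lowest located minimum at M06-2X/def2-TZVP//B3LYP-D3(BJ)/def2-SVP in the gas phase. As for the shift, from B3LYP-D3(BJ)/def2-SVP to M06-2X/def2-TZVP//B3LYP-D3(BJ)/def2-SVP the barrier, counted from the reactant at its lowest located minimum, rises by 4.6 kcal/mol; both barriers are in electronic energy in the gas phase. On the product side there is a reaction energy that comes to -9.6 kcal/mol in electronic energy between the reactant and the product, each at its lowest located minimum at M06-2X/def2-TZVP//B3LYP-D3(BJ)/def2-SVP in the gas phase.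

The remaining level on my list is PBE0-D3(BJ)/def2-SVP. Here the saddle point comes with a barrier of 42.9 kcal/mol in electronic energy above the reactant at its lowest located minimum at PBE0-D3(BJ)/def2-SVP//B3LYP-D3(BJ)/def2-SVP in the gas phase. For my notes on the shift, from B3LYP-D3(BJ)/def2-SVP to PBE0-D3(BJ)/def2-SVP//B3LYP-D3(BJ)/def2-SVP the barrier, counted from the reactant at its lowest located minimum, moves by 1.0 kcal/mol: the two values count as about the same; both barriers are in electronic energy in the gas phase. The product side of the step carries a reaction energy that comes to -9.7 kcal/mol in electronic energy between the reactant and the product, each at its lowest located minimum at PBE0-D3(BJ)/def2-SVP//B3LYP-D3(BJ)/def2-SVP in the gas phase.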